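`c1ccc([C:9]([CH:6]=[C:7]=[O:5])=[O:8])cc1.C[C:2](CC(F)F)=[O:4]>>C[C@:2]1(CC(F)F)[O:8][C:9](c2ccccc2)=[CH:6][C:7](=[O:5])[O:4]1`

`Cl[C:9]([CH:6]=[C:7]=[O:5])=[O:8].C[C:2](CC(F)F)=[O:4]>>C[C@:2]1(CC(F)F)[O:8][C:9](Cl)=[CH:6][C:7](=[O:5])[O:4]1`

Taken from left to right as drawn, the one reaction is a [4+2] cycloaddition of an alpha-oxoketene with a carbonyl compound to a 1,3-dioxin-4-one and so is the other.

Same in both members: the ketone on the left-hand side, with its carbonyl C2-O4 and, on C2, a methyl group and a difluoroethyl chain. Also the same is the frame of the other left-hand molecule: the carbonyl O8-C9, with C9 joined to C6, and C6 joined to the ketene carbon C7, which carries O5. The right-hand side of each member is one molecule, a six-membered ring that runs C2, O8, C9, C6, C7, O4 and back to C2, with O5 on C7 outside the ring.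

Bonds the right-hand side has and the left-hand side lacks: O8-C2 and C7-O4, so two bonds form. Nothing breaks outright. O8-C9, C6-C7 and C2-O4 each drop to a single bond, and C9-C6 rises to a double bond.

Now the one change between the members. The group on C9 is a phenyl ring in the phenyl member and a chlorine atom in the chloro member. On the left-hand side it sits on the carbonyl carbon of O8-C9. On the right-hand side it sits on the ring carbon double-bonded to C6, with O8 as the neighbouring ring atom. So on each side the group stands directly on an atom whose bonds change, and next to O8 and C6, two further such atoms.

Structures are not part of the comparison: reactants and products are those of B3LYP-D3(BJ)/def2-SVP, and so are the harmonic frequencies; the four reaction energies are computed at B3LYP-D3(BJ)/def2-SVP for the gas phase; one definition serves both members: right-hand side less left-hand side, taken between the separate, relaxed molecules of the two sides; a difference of 1.0 kcal/mol or less is too close to call; above that, the lower reaction energy is the more negative or less positive one; free energy is meant at 298.15 K, with each molecule as an ideal gas at 1 atm; both reactions join two molecules into one; the entropy lost with the free motion of two molecules enters only the free energy, with a plus sign.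

Taken in electronic energy, the reaction energy is -31.7 kcal/mol in the phenyl member's case and -19.4 kcal/mol in the chloro member's: a difference of 12.3 kcal/mol, and the phenyl member lies lower.

The reaction energies in free energy are -11.2 kcal/mol (the phenyl member) and 0.3 kcal/mol (the chloro member), so that the phenyl member lies 11.5 kcal/mol lower.

Run the chloro member's reaction forwards and the phenyl member's backwards, on paper: the energy of that exchange is the chloro member's reaction energy less the phenyl member's.

On going from electronic energy to free energy the reaction energy of the phenyl member shifts by +20.5 kcal/mol, the one of the chloro member by +19.7 kcal/mol; with its sign, the difference is +12.3 kcal/mol before and +11.5 kcal/mol after the change, 0.8 kcal/mol apart.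

From 468 reactions of this class 824 pairs were formed and counted: 0.4 kcal/mol is the median size of a difference's change, 19.7 kcal/mol that of a reaction energy's shift; in eight pairs out of ten the change is 0.8 kcal/mol or less; a lower member can be named in electronic energy in 551 pairs: in free energy the same member is lower in 498, the other in 3, and the call is too close in 50; that count includes this pair.

In the case of one more pair from this class, take the difference as it stands in electronic energy and use that value in free energy: eight pairs out of ten stay within 0.8 kcal/mol; the ranking is kept in 498 of 551 ranked pairs; one reaction energy alone shifts by 19.7 kcal/mol in the median, at least double the 0.4 kcal/mol of a difference; the accuracy of the harmonic treatment is not what these counts test.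

This pair's own difference changes by 0.8 kcal/mol between the two settings, within the rule's 0.8 kcal/mol; the phenyl member stays the lower member, in electronic energy and in free energy.

How often such an estimate holds was counted on some computed cases of the class; for further cases it may hold less often.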